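Which bonds have to be made and broken in this step? Read them off the labels: `CO[C@@H:5]1[CH:9]=[C:1](c2ccoc2)[C:4]1=O>>CO/[CH:5]=[CH:9]\[C:1](c1ccoc1)=[C:4]=O`. The step drawn here, read from left to right, is an electrocyclic ring opening of a cyclobutenone to a vinylketene. C4-C5 breaks. Does any new pair of atoms become bonded? None does: every bond on the product side joins atoms that are already bonded in the reactant. C4-C1 rises to a double bond, C9-C5 rises to a double bond, and C1-C9 drops to a single bond.

What are you looking at on each side? On the left stands a four-membered all-carbon ring with a ketone and one ring double bond. On the right stands an open chain that ends in a ketene. Now take the reacting atoms in the reactant. C4 is the carbonyl carbon. C5 is a stereocentre carrying a methoxy group and one hydrogen. C9 carries one hydrogen, and C1 carries a furan ring, joined through a ring carbon that is not next to the furan oxygen. And in the product? C4 is the central ketene carbon, doubly bonded to C1 and to its oxygen. C5 is a doubly bonded carbon, and its stereocentre is gone. You will see the methoxy group and C1 drawn on the same side of the C9-C5 double bond.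

By reaction energy is meant the difference between the reactant and the product, each at its lowest located minimum; one set of geometries, optimised at B3LYP-D3(BJ)/def2-SVP, serves both levels; all energies are electronic energies in the gas phase. From M06-2X/def2-TZVP to ωB97M-V/def2-TZVP this step's reaction energy goes from -2.0 kcal/mol to 0.4 kcal/mol; that is a shift of +2.4 kcal/mol; so the reaction energy changes sign with the level. In this class, with 919 steps counted, the median shift is +2.5 kcal/mol and eight of ten fall between +2.0 kcal/mol and +3.1 kcal/mol; among those counted, this step lies inside that span. With a further step of this class in hand, the estimate of the reaction energy at ωB97M-V/def2-TZVP is the value at M06-2X/def2-TZVP plus 2.5 kcal/mol, allowing 0.6 kcal/mol, as far as that span reaches from the median; the margin is on the shift between the two levels alone, not on how accurate either level is. This step by the rule: -2.0 kcal/mol plus 2.5 kcal/mol comes to 0.5 kcal/mol, where ωB97M-V/def2-TZVP gives 0.4 kcal/mol, a gap of 0.1 kcal/mol, inside the margin.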